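The question: what happens to the bonds in the step `C[C@:4]12NC[N@@+:8]1(O)[CH-:2]2>>C[C:4]1=[CH:2][N:8](O)CN1`, what barrier does it have in two kinds of calculation, and what is to be allowed for on a next step of its class? In this step, as in every member of its class, a carbon-nitrogen bond breaks and a carbon-carbon single bond becomes a double bond; the members are steps that start from one molecule, all from a public data set and recomputed here. In the steps of one class the same bonds change and the same ones share an atom; the members have at most 10 non-hydrogen atoms. The bond to break is N8-C4, and C4-C2 rises to a double bond. The reactant is a bicycle in which N8-C4 is the edge shared by two rings: a three-membered ring of C4, C2 and N8, and a four-membered ring that runs from C4 through an amine nitrogen and a methylene carbon to N8. C4 carries a methyl group and is bonded to that amine nitrogen, to N8 and to C2. N8 is a quaternary nitrogen with a formal positive charge: it bears a hydroxyl group and is bonded to C4, C2 and the methylene carbon. C2 has one hydrogen and a formal negative charge, and its two other bonds go to C4 and N8. The product has one five-membered ring, which holds the new double bond C4-C2. In it C4 bears the methyl group and the amine nitrogen, C2 its hydrogen, and N8, formally neutral, the hydroxyl group. The geometries come from B3LYP-D3(BJ)/def2-SVP; the barriers, electronic energies in the gas phase, count from the minimum at the reactant end of the path. 9.9 kcal/mol at B3LYP-D3(BJ)/def2-SVP, 13.4 kcal/mol at ωB97M-V/def2-TZVP: this step's barrier moves by +3.5 kcal/mol between the two. Among the 87 steps of its class computed alike the median move is +2.2 kcal/mol; between +0.6 kcal/mol and +4.3 kcal/mol lie eight of ten: this step lies inside that span. For a next step computed alike expect the barrier at ωB97M-V/def2-TZVP within 2.1 kcal/mol of its barrier at B3LYP-D3(BJ)/def2-SVP plus the class's median: the sum lay that near in eight of ten or more of the steps counted. With nothing added this step's barriers at B3LYP-D3(BJ)/def2-SVP and at ωB97M-V/def2-TZVP lie 3.5 kcal/mol apart; the sum with the median, 12.1 kcal/mol, is 1.3 kcal/mol off, within the allowance. The 87 steps counted include this step.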